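The question: what does the step `C1CC1[NH2+:5][BH3-:4].COC[C:3](C)=[O:8]>>C1CC1[NH:5][BH2:4].COC[C@H:3](C)[OH:8]` cost, and what does its transition state look like?

The forecaster saw the structures, the bonds that change, the level of theory, the medium and what was asked. It saw no number of the calculation: no energy, no length, no bond order. The step drawn here, read from left to right, is a transfer of two hydrogens from an amine borane to a carbonyl group. Partner A is `[BH3-:4][NH2+:5]C1CC1`, which bears B4, N5, H5 and H4, and partner B is `COC[C:3](C)=[O:8]`, which bears C3 and O8. The right side of the arrow holds `BNC1CC1` and `COC[C@H](C)O`.

Read off the drawing, partner A has a three-membered carbon ring on N5, and N5 also bears B4 and H5. B4 bears three hydrogens, of which H4 is the one that moves. N5 carries the formal plus charge and B4 the formal minus charge, and both formal charges are gone on the right side. In partner B, C3 carries a methyl group, a methoxymethyl group and a double bond to O8. H4 leaves B4 for C3, and H5 leaves N5 for O8. So two bonds form, H5-O8 and H4-C3, and two break, H5-N5 and B4-H4. C3-O8 drops to a single bond, and C3 ends up with four different groups.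

The forecaster reasoned that H4 would be electron rich and C3 electron poor, and that H5 would be acidic enough to ease the charge arriving on O8. It reasoned that the transfer of H4 would pass through a partly charge-separated arrangement until the transfer of H5 caught up. The forecaster concluded that this arrangement would set the height of the barrier. The forecaster expected H4-C3 to be well shortened at the transition state, and it expected the proton to stay closer to N5 than to O8. The forecaster judged that both transfers would be partway along, and that the transition state would be central.

Now the calculated answer, beginning with the cost. For this part, the level is ωB97M-V/def2-TZVP//B3LYP-D3(BJ)/def2-SVP in the gas phase, the energies are given in electronic energy and a barrier is counted from the separated molecules, unless something else is named. How high is the climb, and how much does it depend on the method? Level after level on the same structures (the saddle point and the minima on both sides, from B3LYP-D3(BJ)/def2-SVP), the barrier in electronic energy above the separated molecules in the gas phase reads 8.2 kcal/mol at B3LYP/6-31G(d), 3.5 kcal/mol at B3LYP-D3(BJ)/def2-TZVP, 3.1 kcal/mol at M06-2X/6-31G(d) and 5.9 kcal/mol at ωB97M-V/def2-TZVP. The blind forecast of 24.0 kcal/mol for the barrier in electronic energy above the separated molecules at ωB97M-V/def2-TZVP//B3LYP-D3(BJ)/def2-SVP in the gas phase came out 18.1 kcal/mol too high. Across the step as a whole, the calculation gives a reaction energy of -22.1 kcal/mol at ωB97M-V/def2-TZVP//B3LYP-D3(BJ)/def2-SVP in the gas phase, in electronic energy, between the separate, relaxed molecules of the two sides.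

What does the saddle point demand of each partner? The electronic distortion energy of partner A at B3LYP-D3(BJ)/def2-SVP in the gas phase, 20.7 kcal/mol, is larger than that of partner B, 17.2 kcal/mol. Opposite these costs stands an electronic interaction energy of -39.0 kcal/mol between the two distorted partners at the transition state at B3LYP-D3(BJ)/def2-SVP in the gas phase.

Next comes the geometry, and the two forming bonds are the place to start. The product end of the path has an H4-C3 distance of 1.11 Å at the product end of the path, and the saddle point has an H4-C3 distance of 1.38 Å at the transition state. The forecast of 1.45 Å for H4-C3 came out 0.07 Å too long, which counts as a hit. On the oxygen side, the product end has an H5-O8 distance of 0.97 Å at the product end of the path, and the saddle point has an H5-O8 distance of 1.36 Å at the transition state. The forecast of 1.55 Å for H5-O8 came out 0.19 Å too long.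

The two bonds being given up complete the geometry. On nitrogen the optimised structures show an H5-N5 distance of 1.03 Å at the reactant end of the path and an H5-N5 distance of 1.15 Å at the transition state. On boron they show a B4-H4 distance of 1.23 Å at the reactant end of the path and a B4-H4 distance of 1.37 Å at the transition state.

Lengths alone leave open how far each bond has come, so bond orders are the next thing to read. By bond order is meant the Wiberg bond order in the IAO basis, by charge the IAO charge, at B3LYP-D3(BJ)/def2-SVP. The hydrogen on its way to oxygen comes with H5-O8 with a bond order of 0.29 at the transition state and H5-N5 with a bond order of 0.59. The hydrogen on its way to carbon comes with H4-C3 with a bond order of 0.42 and B4-H4 with a bond order of 0.51. The heavy-atom framework shows C3-O8 with a bond order of 1.32 and B4-N5 with a bond order of 0.90.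

What about the movement of electrons between the molecules? Partner A has given up 0.26 e of charge at the transition state, and partner B has taken up 0.26 e of charge at the transition state.

How far along is each bond, then? H5-O8 stands at 30% of its change in bond order at the transition state, and H5-N5 stands at 30% of its change in bond order. H4-C3 stands at 45% of its change in bond order, and B4-H4 stands at 48% of its change in bond order. Along the path the bonds change in one stage. On average the four forming and breaking bonds stand at 38% of their change in bond order at the transition state. The blind forecast that the transition state would be central does not hold: this is an early transition state.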